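Exam question: how high is the barrier of the step `CC(C)(C)c1cc[n:7]cc1.C#C[CH2:6][Br:1]>>C#C[CH2:6][n+:7]1ccc(C(C)(C)C)cc1.[Br-:1]`, and what does its height depend on when the number is quoted?

N7 is the nitrogen of a six-membered ring and carries no substituent of its own. A tert-butyl group sits on the ring carbon para to N7. C6 is a methylene carbon that bears Br1 on one side and the alkyne group on the other. On the product side the N7-C6 bond forms, the C6-Br1 bond breaks, N7 carries a formal positive charge and Br1 stands alone as bromide.

As drawn, from left to right, this step is a Menshutkin-type alkylation of an azine at nitrogen by an alkyl halide.

The forecaster reasoned that the tert-butyl group would raise the nucleophilicity of N7 a little. The forecaster expected the primary methylene at C6 to be easy to reach. It expected the adjacent triple bond to stabilise the loosening carbon at the saddle point. The forecaster judged bromide to be a good leaving group. It reasoned that the polar medium would stabilise the charge-separated saddle point strongly. The forecaster expected the para group and the triple bond to push the barrier toward the lower end of its range. For the end of the step, the forecaster pictured a free cation and a free bromide anion. It thought that the medium would solvate both ions well. It reasoned that the continuum would recover much of the ionic stabilisation and not all of it. The forecaster concluded that the step would run mildly downhill.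

A height needs a stated convention.

What follows is electronic energy at ωB97M-V/def2-TZVP on geometries from B3LYP-D3(BJ)/ma-def2-SVP (with p functions on hydrogen) in a conductor-like polarizable continuum model of acetonitrile wherever nothing else is named, with each barrier counted from the separated molecules; the geometries were optimised in that medium too.

The calculation gives a barrier of 15.1 kcal/mol in electronic energy above the separated molecules at ωB97M-V/def2-TZVP//B3LYP-D3(BJ)/ma-def2-SVP (with p functions on hydrogen) in a conductor-like polarizable continuum model of acetonitrile. On the height of this saddle point, the blind forecast of 18.0 kcal/mol for the barrier in electronic energy above the separated molecules at ωB97M-V/def2-TZVP//B3LYP-D3(BJ)/ma-def2-SVP (with p functions on hydrogen) in a conductor-like polarizable continuum model of acetonitrile was 2.9 kcal/mol too high.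

Counting the zero-point energy, the step has a barrier of 15.4 kcal/mol in electronic energy with zero-point energy above the separated molecules at ωB97M-V/def2-TZVP//B3LYP-D3(BJ)/ma-def2-SVP (with p functions on hydrogen) in a conductor-like polarizable continuum model of acetonitrile. Enthalpy comes next, with a barrier of 15.7 kcal/mol in enthalpy above the separated molecules at ωB97M-V/def2-TZVP//B3LYP-D3(BJ)/ma-def2-SVP (with p functions on hydrogen) in a conductor-like polarizable continuum model of acetonitrile. Going from electronic energy to enthalpy at B3LYP-D3(BJ)/ma-def2-SVP (with p functions on hydrogen) in a conductor-like polarizable continuum model of acetonitrile moves the barrier, counted from the separated molecules, by 0.6 kcal/mol, which counts as about the same.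

The next kind of barrier is the one that enters the rate constant of transition state theory.

The harmonic treatment brings a barrier of 26.1 kcal/mol in free energy (harmonic, 1 atm) above the separated molecules at ωB97M-V/def2-TZVP//B3LYP-D3(BJ)/ma-def2-SVP (with p functions on hydrogen) in a conductor-like polarizable continuum model of acetonitrile. Going from electronic energy to free energy (harmonic, 1 atm) at B3LYP-D3(BJ)/ma-def2-SVP (with p functions on hydrogen) in a conductor-like polarizable continuum model of acetonitrile raises the barrier, counted from the separated molecules, by 11.0 kcal/mol. Treating the low modes after Grimme brings a barrier of 27.8 kcal/mol in free energy (low modes after Grimme, 1 atm) above the separated molecules at ωB97M-V/def2-TZVP//B3LYP-D3(BJ)/ma-def2-SVP (with p functions on hydrogen) in a conductor-like polarizable continuum model of acetonitrile. Moving the standard state brings a barrier of 24.2 kcal/mol in free energy (harmonic, 1 M) above the separated molecules at ωB97M-V/def2-TZVP//B3LYP-D3(BJ)/ma-def2-SVP (with p functions on hydrogen) in a conductor-like polarizable continuum model of acetonitrile, and with the low modes after Grimme the step then has a barrier of 25.9 kcal/mol in free energy (low modes after Grimme, 1 M) above the separated molecules at ωB97M-V/def2-TZVP//B3LYP-D3(BJ)/ma-def2-SVP (with p functions on hydrogen) in a conductor-like polarizable continuum model of acetonitrile.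

There remains the place where the step leads. The path has a reaction energy of -21.2 kcal/mol in electronic energy between the minima at the two ends of the path at ωB97M-V/def2-TZVP//B3LYP-D3(BJ)/ma-def2-SVP (with p functions on hydrogen) in a conductor-like polarizable continuum model of acetonitrile. The same path shows a reaction energy of -25.4 kcal/mol in electronic energy between the minima at the two ends of the path at B3LYP-D3(BJ)/ma-def2-SVP (with p functions on hydrogen) in a conductor-like polarizable continuum model of acetonitrile. The calculation also finds a reaction energy of -17.6 kcal/mol in electronic energy between the separate, relaxed molecules of the two sides at ωB97M-V/def2-TZVP//B3LYP-D3(BJ)/ma-def2-SVP (with p functions on hydrogen) in a conductor-like polarizable continuum model of acetonitrile. The blind forecast of -6.0 kcal/mol for the reaction energy in electronic energy between the separate, relaxed molecules of the two sides at ωB97M-V/def2-TZVP//B3LYP-D3(BJ)/ma-def2-SVP (with p functions on hydrogen) in a conductor-like polarizable continuum model of acetonitrile was 11.6 kcal/mol too high.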